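`O=[C:2]1[CH2:5][C@:1](c2ccccc2F)(C(F)(F)F)[O:9]1`

I start with what is drawn, atom by atom. C1 carries an aryl ring and a trifluoromethyl group. That aryl ring has a fluorine on the ring carbon next to the one bonded to C1. C1 has two further bonds, one to O9 and one to C5. C1 holds no hydrogen. C5 is a methylene with two hydrogens. It joins C1 to the carbonyl carbon C2, and C2 is bonded to O9. The drawn ring has four atoms. C1 is a stereocentre as drawn. I write the whole change down: `O=[C:2]1[CH2:5][C@:1](c2ccccc2F)(C(F)(F)F)[O:9]1>>O=[C:2]=[O:9].Fc1ccccc1[C:1](C(F)(F)F)=[CH2:5]`.

The step drawn here, read from left to right, is a loss of carbon dioxide from a beta-lactone ([2+2] cycloreversion to an alkene).

Now I sort the atoms. C2, O9 and the carbonyl oxygen leave as `O=[C:2]=[O:9]`. C1 and C5 end up in the alkene `[CH2:5]=[C:1](c1ccccc1F)C(F)(F)F`, and the aryl ring and the trifluoromethyl group stay on C1. The stereocentre at C1 is gone on the right-hand side. Two bonds break, C5-C2 and C1-O9. C5-C1 rises to a double bond. O9-C2 rises to a double bond. I commit to that list of four bonds and move on.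

Which bond goes, and at what cost? Here I take up the forecaster's reasoning from the structures alone. The forecaster reasoned that C5-C2 and C1-O9 would both be largely gone at the transition state. It expected conjugation with the aryl ring to trim the resulting barrier. The forecaster argued that stretching C1-O9 would put positive character on C1 and negative character on O9. It expected the aryl ring to stabilize that positive character by conjugation, so C1-O9 should stretch first. It thought the trifluoromethyl group would pull the other way and damp the charge separation. It concluded that the path should run in one stage, with C5-C2 following through the same transition state. The forecaster judged that the two opposing groups should leave the transition state roughly midway, with both bonds considerably stretched.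

I keep those points in mind and turn to the calculation. Energies are given in electronic energy at B3LYP-D3(BJ)/def2-SVP in the gas phase, unless something else is named, and a barrier is counted from the minimum at the reactant end of the path. The bond orders are of Wiberg's kind, in the IAO basis.

I follow the path from the reactant end. What I watch are the two ring bonds that break, their lengths and their bond orders. On the climb I pick one point to look at. 23% into the stretch of the path in which the bonds change, the electronic energy at B3LYP-D3(BJ)/def2-SVP in the gas phase stands at 21.1 kcal/mol above the minimum at the reactant end of the path; C5-C2 is 1.53 Å long (bond order 0.91), C1-O9 is 1.89 Å long (0.63).

I note those values and go to the top of the climb. Where on the stretch is the saddle point? The transition state comes at 58% of the stretch of the path in which the bonds change. How high is it? The calculation finds a 35.5 kcal/mol barrier in electronic energy above the minimum at the reactant end of the path at B3LYP-D3(BJ)/def2-SVP in the gas phase. Beside it stands a 44.1 kcal/mol barrier in electronic energy above the minimum at the reactant end of the path at ωB97M-V/def2-TZVP//B3LYP-D3(BJ)/def2-SVP in the gas phase. The blind forecast of 38.0 kcal/mol for the barrier in electronic energy above the minimum at the reactant end of the path at B3LYP-D3(BJ)/def2-SVP in the gas phase was 2.5 kcal/mol too high.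

Now the sequence of the two ring bonds. Do they change in one go, or one and then the other? For each bond I want the midpoint of its change. C1-O9 reaches half of its change at 40% of the stretch of the path in which the bonds change. C5-C2 reaches half of its change at 64% of that stretch. That is past the saddle point, so at the transition state C5-C2 falls short of the forecaster's guess that it would be largely gone. C1-O9 is further along than C5-C2 at the transition state. On the sequence, the blind forecast that C1-O9 would change before C5-C2 along the path holds: along the path C5-C2 lags behind C1-O9.

Next comes the place of the saddle point on the scale of bond change. The forecast that the transition state would be central holds: judged by how far the bond changes have come, the transition state is central. Regarding the shape of the path, the forecast that the path would run in one stage holds: the path has a single stage.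

To look at next: the same two ring bonds past the saddle point, at the far edge of the stretch. 100% into the stretch of the path in which the bonds change, the electronic energy at B3LYP-D3(BJ)/def2-SVP in the gas phase stands at 7.0 kcal/mol above the minimum at the reactant end of the path; C5-C2 is 2.22 Å long (bond order 0.08), C1-O9 is 2.41 Å long (0.01). The point at 100% of that stretch is not the path's end: its energy stands 25.1 kcal/mol above the minimum at the product end of the path. The step has a -18.1 kcal/mol reaction energy in electronic energy between the minima at the two ends of the path at B3LYP-D3(BJ)/def2-SVP in the gas phase.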